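Notes to self on this step, starting with what is drawn. The aldehyde `C[CH:2]=[O:6]` has a methyl group and a hydrogen on the carbonyl carbon C2, and C2 is double-bonded to O6. The other partner, `[CH3:5][N:3](N)N`, has a central nitrogen N3 that carries two amino groups and the methyl carbon C5. The product is `[CH3:5][O:6][C@H:2](C)[N:3](N)N`: C2 now holds N3 with both amino groups still attached, and O6 carries the methyl carbon C5.

Bookkeeping from the drawings: N3-C2 forms, C5-O6 forms, and C5-N3 breaks. C2-O6 drops to a single bond. The reacting atoms N3, C2, O6 and C5 close a ring of four atoms at the transition state.

What would one expect from the structures alone? The forecaster reasoned that a methyl group passing between nitrogen and oxygen inside so tight a ring should be costly. It reasoned that the two amino groups should make N3 a fair nucleophile, so that the attack on the carbonyl carbon would be the easy part. The methyl transfer was expected to be the hard part. The forecaster pictured the attack building positive charge on the nitrogen and negative charge on the oxygen, and it reasoned that this charge separation would then push the methyl group across. From that it expected the nitrogen-carbon bond to change ahead of the new carbon-oxygen bond. The forecaster thought the saddle point would come late, with the methyl group in mid-flight. The forecaster also concluded that two distinct events joined through one saddle should give a profile in two stages.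

Now the path itself. Conventions to fix once: the level is B3LYP-D3(BJ)/def2-SVP in the gas phase and the energies are given in electronic energy, unless something else is named; a barrier is counted from the complex of the two partners. Also, charges are IAO charges and bond orders are Wiberg bond orders in the IAO basis.

Start at the reactant end and look at where the nitrogen stands relative to the carbonyl carbon, and at whether the methyl group is still on its nitrogen. In the calculation, 1% into the stretch of the path in which the bonds change, the electronic energy at B3LYP-D3(BJ)/def2-SVP in the gas phase stands at 3.4 kcal/mol above the complex of the two partners; N3-C2 is 2.18 Å long (bond order 0.21), C5-O6 is 2.89 Å long (0.01), C5-N3 is 1.45 Å long (1.00).

Where does the top of the profile sit? The transition state comes at 72% of the stretch of the path in which the bonds change. On the position of the saddle point, the blind forecast that the transition state would be late holds: judged by how far the bond changes have come, the transition state is late.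

Next question: which of the bonds moves when? N3-C2 reaches half of its change at 34% of the stretch of the path in which the bonds change, and C5-O6 reaches half of its change at 77% of that stretch. For the sequence, then, the blind forecast that N3-C2 would change before C5-O6 along the path holds: along the path N3-C2 changes before C5-O6. The methyl group's old bond has its own entry: C5-N3 reaches half of its change at 69% of the stretch of the path in which the bonds change.

Does the profile show separate stages? The blind forecast that the path would run in two stages does not hold: the path runs in one stage.

Now to the product end, where the things to check are the methyl carbon's two contacts and the length of the new bond to N3. The computed path shows that 99% into the stretch of the path in which the bonds change, the electronic energy at B3LYP-D3(BJ)/def2-SVP in the gas phase stands at 33.3 kcal/mol above the complex of the two partners; N3-C2 is 1.45 Å long (bond order 0.96), C5-O6 is 1.66 Å long (0.87), C5-N3 is 2.27 Å long (0.07).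

How high is the climb? The geometry level yields a barrier in electronic energy above the complex of the two partners at B3LYP-D3(BJ)/def2-SVP in the gas phase that comes to 61.3 kcal/mol. The single-point check on the same geometries has a barrier in electronic energy above the complex of the two partners at ωB97M-V/def2-TZVP//B3LYP-D3(BJ)/def2-SVP in the gas phase that comes to 64.0 kcal/mol. Regarding the height, the blind forecast of 48.0 kcal/mol for the barrier in electronic energy above the complex of the two partners at B3LYP-D3(BJ)/def2-SVP in the gas phase came out 13.3 kcal/mol too low.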